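In the reactant `C=[C:3](C)[C:4](=O)[N:8]=[C:5]=N`, the carbonyl carbon C4 carries an isopropenyl group, bonded through C3, and its other neighbour besides the oxygen is N8, one end of a carbodiimide unit whose central carbon is C5 and whose terminal nitrogen bears one hydrogen. The step as drawn is `C=[C:3](C)[C:4](=O)[N:8]=[C:5]=N>>[H]/N=[C:5](/[N:8]=[C:4]=O)[C:3](=C)C`. In this step, as in every member of its class, a carbon-carbon bond forms, a carbon-carbon bond breaks, a carbon-nitrogen single bond becomes a double bond and a carbon-nitrogen double bond becomes a single bond; the members are steps that start from one molecule, all from two public data sets and recomputed here. The sorting looks at the changing bonds and at which of them share an atom, at nothing beyond in the molecule; the members hold up to 10 non-hydrogen atoms. In the reactant, C3 bears a methyl group and a double bond to a methylene end, and its third bond runs to C4. C5 has only its two nitrogens as neighbours, with a double bond to each. N8 stands between C4 and C5, which places these two carbons one atom apart. The C3-C4 bond breaks and the C5-C3 bond forms, handing the isopropenyl group from the carbonyl carbon to the central carbon of the carbodiimide unit. N8-C4 rises to a double bond and C5-N8 drops to a single bond. New in the product are an isocyanate group, with C4 double-bonded to both N8 and the oxygen, and an imine carbon C5 that bears the isopropenyl group, the isocyanate nitrogen N8 and a double bond to the nitrogen with its hydrogen. At the saddle point, the reacting atoms C3, C4, N8 and C5 form a ring of four atoms. In this class one molecule passes through the saddle point; level, geometries and harmonic frequencies: B3LYP-D3(BJ)/def2-SVP; an ideal gas, 298.15 K, 1 atm; barriers count from the minimum at the reactant end of the path. To the electronic barrier are added the changes in zero-point energy and thermal enthalpy and the entropy term, which is minus the temperature times the change in entropy. In electronic energy the barrier is 58.7 kcal/mol, in free energy 58.1 kcal/mol: this step's correction comes to -0.6 kcal/mol. -2.2 kcal/mol is the median correction over 139 of the class's steps, and -4.0 kcal/mol to -0.6 kcal/mol holds four in five of them; the step told here lies at the upper end of that range. A margin of 1.8 kcal/mol around the electronic barrier less 2.2 kcal/mol took in at least four in five of these steps: keep it for a further step. The rule's answer for this step is 56.5 kcal/mol, the calculated barrier 58.1 kcal/mol; they part by 1.6 kcal/mol: inside the margin.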